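One group is swapped between these two reactions: the aldehyde `[O:2]=[CH:5]C1OCCO1` carries a 1,3-dioxolan-2-yl group on C5, and the aldehyde `CC(=O)OCC=O` carries an acetoxymethyl group there. Everything else stays: each aldehyde meets the same partner, `[BH3-][NH2+]CCC`, with hydrogens on both boron and nitrogen. The 1,3-dioxolan-2-yl member, as drawn, is `CCC[NH2+:9][BH3-:6].C1COC([CH:5]=[O:2])O1>>CCC[NH:9][BH2:6].C1COC([CH2:5][OH:2])O1`.

Reading the labels, H6 goes from B6 to C5 and H9 goes from N9 to O2. Two bonds form, H9-O2 and H6-C5, and two break, H9-N9 and B6-H6. C5-O2 drops to a single bond. The swapped group sits on C5 itself, an atom that gains a bond, and O2 is one bond away from C5. What does the swap do to the barrier? Does the hydrogen arriving at C5 stand at a different distance in the two transition states? Where does each step end?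

A word on the energies: unless something else is named, an energy here is an electronic energy at ωB97M-V/def2-TZVP on geometries from B3LYP-D3(BJ)/def2-SVP in the gas phase and a barrier is counted from the separated molecules. Set side by side, going from the 1,3-dioxolan-2-yl member to the acetoxymethyl member raises the barrier in electronic energy above the separated molecules at ωB97M-V/def2-TZVP//B3LYP-D3(BJ)/def2-SVP in the gas phase by 3.3 kcal/mol, from 0.2 kcal/mol to 3.5 kcal/mol.

Now to the transition state of each member, with one convention for the bonds: the bond orders are of Wiberg's kind, in the IAO basis, at B3LYP-D3(BJ)/def2-SVP. The group stands on C5. The bond to ask about next is H6-C5. How long is it in each member? H6-C5 at the transition state of the 1,3-dioxolan-2-yl member, 1.38 Å, is longer than that bond at the transition state of the acetoxymethyl member, 1.33 Å. O2 is the other end of the old carbonyl, and it takes H9. What of H9-O2? H9-O2 at the transition state of the 1,3-dioxolan-2-yl member, 1.43 Å, is longer than that bond at the transition state of the acetoxymethyl member, 1.39 Å. Then come the two bonds that break. Here the two members are about the same in the H9-N9 distance, the B6-H6 distance and the synchronicity, all at the transition state.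

Which bonds have come furthest in the 1,3-dioxolan-2-yl member? B6-H6 and H6-C5 are about equally far along at the transition state of the 1,3-dioxolan-2-yl member, and at the transition state of the 1,3-dioxolan-2-yl member, H6-C5 is further along than H9-O2. On the path of H9, H9-O2 and H9-N9 are about equally far along at the transition state of the 1,3-dioxolan-2-yl member. And in the acetoxymethyl member? B6-H6 and H6-C5 are about equally far along at the transition state of the acetoxymethyl member, and at the transition state of the acetoxymethyl member, H9-O2 is less advanced than H6-C5. On the path of H9, H9-O2 and H9-N9 are about equally far along at the transition state of the acetoxymethyl member.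

How far has the whole set of bonds come? The mean share of their change in bond order that the four forming and breaking bonds have made at the transition state of the 1,3-dioxolan-2-yl member, 35%, is smaller than that at the transition state of the acetoxymethyl member, 41%. Placed along the path, the transition state of the 1,3-dioxolan-2-yl member is early, and the transition state of the acetoxymethyl member is central.

Where does each step end? The reaction energy in electronic energy between the separate, relaxed molecules of the two sides at ωB97M-V/def2-TZVP//B3LYP-D3(BJ)/def2-SVP in the gas phase for the 1,3-dioxolan-2-yl member, -27.2 kcal/mol, is lower than that for the acetoxymethyl member, -24.6 kcal/mol.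

One more look at the pair of barriers, from the calculation that supplied the geometries: the barrier in electronic energy above the separated molecules at B3LYP-D3(BJ)/def2-SVP in the gas phase for the acetoxymethyl member, -4.9 kcal/mol, is higher than that for the 1,3-dioxolan-2-yl member, -8.4 kcal/mol.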